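`CS[C:8](=[S:4])[O:9][c:2]1ccc(COC(C)=O)cc1`

Along the path that carries the aryl group from O9 to S4, which bonds change, where does the transition state lie, and how high is it?

The answer starts at the reactant end of the path, with the reaction as drawn: `CS[C:8](=[S:4])[O:9][c:2]1ccc(COC(C)=O)cc1>>CS[C:8]([S:4][c:2]1ccc(COC(C)=O)cc1)=[O:9]`. As drawn, from left to right, this step is a 1,3 shift of an aryl group from oxygen to sulfur in O-aryl thiono compounds.

In the reactant, the ring carbon C2 is bonded to O9, O9 is bonded to C8, and C8 carries S4 by a double bond and also bears a methylthio group. The benzene ring has six carbons, and para to C2 it bears an acetoxymethyl group; ring and side chain are drawn alike on both sides of the arrow. Counted along the chain, S4 stands three bonds from C2. The drawing asks for two changes at C2: C2-S4 forms and C2-O9 breaks. It also asks for two changes around C8: O9-C8 rises to a double bond and C8-S4 drops to a single bond. C8 stays bonded to both O9 and S4 on both sides of the arrow, so the chain of S4, C8 and O9 stays whole and only C2 changes its partner. On the right of the arrow, C2 sits on S4, and O9 is the doubly bonded atom on C8.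

From here on, here the level is B3LYP-D3(BJ)/def2-SVP in the gas phase, energies are told in electronic energy and a barrier is measured from the minimum at the reactant end of the path, save where something else is named. For the bonds, the bond orders are of Wiberg's kind, in the IAO basis.

The atoms to look at along the way are C2, S4 and O9. Once 25% of the stretch of the path in which the bonds change lies behind, the electronic energy at B3LYP-D3(BJ)/def2-SVP in the gas phase has come to 31.4 kcal/mol above the minimum at the reactant end of the path; C2-S4 measures 2.44 Å (bond order 0.21), C2-O9 measures 1.65 Å (0.73).

Where does the transition state lie? The transition state comes at 48% of the stretch of the path in which the bonds change.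

Which lengths and bond orders do C2-S4 and C2-O9 have at that saddle point? Once 48% of the stretch of the path in which the bonds change lies behind, the electronic energy at B3LYP-D3(BJ)/def2-SVP in the gas phase has come to 40.0 kcal/mol above the minimum at the reactant end of the path; C2-S4 measures 2.31 Å (bond order 0.52), C2-O9 measures 1.87 Å (0.42).

How far have the bond changes come there? Judged by how far the bond changes have come at the transition state, 53% on average (under 40% early, over 60% late), the transition state is central; the per cent of the stretch says where it lies on the way, which is another measure.

How high is the barrier? The climb comes out as a 40.0 kcal/mol barrier above the minimum at the reactant end of the path, in electronic energy at B3LYP-D3(BJ)/def2-SVP in the gas phase. Beside it stands a 41.4 kcal/mol barrier above the minimum at the reactant end of the path, in electronic energy at ωB97M-V/def2-TZVP//B3LYP-D3(BJ)/def2-SVP in the gas phase. The path runs in one stage.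

On the far side of the saddle point, C2, S4 and O9 are again the atoms to look at. Once 100% of the stretch of the path in which the bonds change lies behind, the electronic energy at B3LYP-D3(BJ)/def2-SVP in the gas phase has come to 10.9 kcal/mol above the minimum at the reactant end of the path; C2-S4 measures 1.96 Å (bond order 0.94), C2-O9 measures 2.30 Å (0.03).

The path goes on beyond the point at 100% of that stretch: the energy there is still 24.2 kcal/mol above the minimum at the product end of the path. The calculation gives a -13.3 kcal/mol reaction energy between the minima at the two ends of the path, in electronic energy at B3LYP-D3(BJ)/def2-SVP in the gas phase.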